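Let's begin at the reactant end of the path, where you have the two partners, `CN(C)C(=O)[C:2]#[N+:8][N-:1]C` and `[CH2:6]=[O:5]`, and every bond still stands as drawn. Read the step from left to right: `CN(C)C(=O)[C:2]#[N+:8][N-:1]C.[CH2:6]=[O:5]>>CN(C)C(=O)[C:2]1=[N:8][N:1](C)[CH2:6][O:5]1`. The step drawn here, read from left to right, is a 1,3-dipolar cycloaddition of a nitrile imine to a carbonyl group.

Take the left-hand molecule atom by atom, and keep your eye on the labels. N1 carries a methyl group and the formal negative charge. It is joined to N8, which carries the formal positive charge. N8 in turn is tied to C2 by a triple bond, and C2 bears the dimethylamide group. In the second molecule you have the carbonyl group, with C6 as its carbon end and O5 as its oxygen end.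

Now look across the arrow. You find C2 joined to O5 and N1 joined to C6, so two bonds form, C2-O5 and N1-C6. Walk round the new ring and you pass C2, N8, N1, C6, O5 and arrive back at C2. The product as drawn holds a five-membered ring. O5-C6 drops to a single bond. C2-N8 is drawn triple on the left of the arrow and double on the right. The formal charges on N1 and N8 are gone from the product, while the methyl group stays on N1 and the dimethylamide group stays on C2.

One convention comes in here: the level is B3LYP-D3(BJ)/def2-SVP in the gas phase, the energies are given in electronic energy and a barrier is counted from the complex of the two partners, unless something else is named. And for the bonds, charges are IAO charges and bond orders are Wiberg bond orders in the IAO basis.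

So how far apart are the two pairs of atoms, C2 and O5, N1 and C6? Once 3% of the stretch of the path in which the bonds change lies behind, the electronic energy at B3LYP-D3(BJ)/def2-SVP in the gas phase has come to 2.3 kcal/mol above the complex of the two partners; C2-O5 measures 2.68 Å (bond order 0.04), N1-C6 measures 2.39 Å (0.14).

Where does the transition state lie? The transition state lies at 45% of the stretch of the path in which the bonds change.

How high is it? The calculation finds a barrier that comes to 7.4 kcal/mol in electronic energy above the complex of the two partners at B3LYP-D3(BJ)/def2-SVP in the gas phase. Beside it stands a barrier that comes to 8.4 kcal/mol in electronic energy above the complex of the two partners at ωB97M-V/def2-TZVP//B3LYP-D3(BJ)/def2-SVP in the gas phase.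

Is this transition state early or late, then? Early or late is judged here by the bond orders: on average the two forming bonds have come 30% of their way at the transition state (early under 40%, late over 60%), which makes it early; the place on the way, in per cent of the stretch, is a second measure. Along the path the bonds change in one stage.

And what do C2-O5 and N1-C6 measure at the midpoint of that stretch? Once 50% of the stretch of the path in which the bonds change lies behind, the electronic energy at B3LYP-D3(BJ)/def2-SVP in the gas phase has come to 7.0 kcal/mol above the complex of the two partners; C2-O5 measures 2.18 Å (bond order 0.27), N1-C6 measures 1.90 Å (0.50).

From the point at 50% of that stretch the energy has 48.7 kcal/mol yet to fall to the minimum at the product end of the path. For the step as a whole the calculation gives a -41.7 kcal/mol reaction energy in electronic energy between the minima at the two ends of the path at B3LYP-D3(BJ)/def2-SVP in the gas phase.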